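Can you walk me through how this diazo compound adds to the unsaturated aldehyde, and tell me how high the barrier is and how much it changes from one setting to another?

Begin with the groups, as drawn in `CC[C:4](C)=[N+:3]=[N-:7].O=C[CH:2]=[CH2:8]>>CC[C@:4]1(C)[N:3]=[N:7][CH2:8][C@@H:2]1C=O`. On the left, C4 carries a methyl group and an ethyl group and no hydrogen, and it is double-bonded to N3. N3 holds the formal positive charge and is double-bonded to N7, the terminal nitrogen, which holds the formal negative charge. In the second molecule, C2 carries the aldehyde group and one hydrogen, and it is double-bonded to C8, a methylene end.

Now read across the arrow. The product has a ring of five atoms, running from C4 to N3, N7, C8, C2 and back to C4. Two bonds form: C4-C2 and N7-C8. Each end of the chain C4, N3, N7 has met one end of the C2-C8 double bond. C4-N3 drops to a single bond, and C2-C8 drops to a single bond. N3-N7 is drawn double on both sides of the arrow. The formal charges on N3 and N7 are absent from the product as drawn.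

Follow the groups as well. The methyl and ethyl groups stay on C4, and the aldehyde group stays on C2, outside the ring, with its carbon-oxygen double bond untouched. C8 is now a ring methylene joined to N7. C4 and C2 are both stereocentres in the product, and the drawing fixes the configuration at each.

At the saddle point the reacting atoms C4, N3, N7, C8 and C2 form a ring of five atoms, and the calculation finds the aldehyde's carbonyl group s-trans to the reacting C2-C8 double bond.

Energies are electronic, at B3LYP-D3(BJ)/def2-SVP; the barrier is counted from the complex of the two partners; each number in a solvent rests on single points at the gas-phase geometries and is set against the gas phase; 0.5 kcal/mol or less counts as about the same. The step under discussion joins C4 to C2 and N7 to C8. For this step the calculation gives a barrier of 12.0 kcal/mol in the gas phase. With the conductor-like model, acetonitrile lowers the barrier by 1.0 kcal/mol; toluene lowers it by 0.6 kcal/mol. With SMD, acetonitrile lowers the barrier by 1.1 kcal/mol; toluene lowers it by 0.6 kcal/mol. C4 and C2 are the carbons of the new carbon-carbon bond. The conductor-like model and SMD lie within 0.5 kcal/mol of each other in the barrier, for each solvent. Charges are IAO charges. The labelled atoms are C4, the carbon bearing the methyl and ethyl groups; N3 and N7, the two nitrogens of the diazo group; C2, the carbon bearing the aldehyde group; and C8, the methylene end: C4-C2 and N7-C8 form, and C4-N3 and C2-C8 each drop to a single bond. Signs aside, the labelled atoms bear about as much charge at the transition state as at the reactant end of the path. In every 100 steps computed alike whose labelled atoms bear about as much charge, signs aside, at the transition state, acetonitrile in the conductor-like model lowers the barrier in 54, raises it in 13 and leaves it about the same in 33: this step belongs to the 54 with the lower barrier; in SMD acetonitrile lowers this step's barrier.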